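Which bonds have to be made and broken, and at which labelled atoms, in the step `C/[N:7]=[N+:8](\C)[N-:5]C(=O)C(F)(F)F.C=CC[CH:6]=[CH2:2]>>C=CC[C@H:6]1[N:5](C(=O)C(F)(F)F)[N:8](C)[N:7](C)[CH2:2]1`, and what does the calculation say of its barrier? As drawn, from left to right, this step is a 1,3-dipolar cycloaddition of an azimine to an alkene.

N7-C2 and N5-C6 are the two bonds that have to be made, and nothing breaks outright. N7-N8 drops to a single bond and C2-C6 drops to a single bond, while N8-N5 is drawn single on both sides of the arrow.

The azimine is a chain of three nitrogens. N7, at one end, carries a methyl group and is drawn with a double bond to N8. N8, in the middle, carries a methyl group of its own and the formal positive charge. N5, at the other end, carries the formal negative charge and a trifluoroacetyl group, bonded through its carbonyl carbon.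

The partner is a five-carbon diene with two terminal double bonds, joined through one saturated carbon. One of these double bonds reacts: C2 is its methylene end, and C6 is its inner carbon, carrying one hydrogen and the allyl group. The allyl double bond stays as drawn.

In the calculation the transition state is endo, and at this saddle point the reacting atoms form a ring of five atoms.

What is new in the product is a saturated ring of five atoms, three nitrogens and two carbons, with no formal charge. C6 is now a stereocentre, bearing N5, C2, the allyl group and one hydrogen, and C2 bears N7 and two hydrogens.

The geometries come from B3LYP-D3(BJ)/def2-SVP; the barriers, electronic energies in the gas phase, count from the separated molecules. This step's barrier reads 4.7 kcal/mol at B3LYP-D3(BJ)/def2-SVP and 11.9 kcal/mol at ωB97M-V/def2-TZVP, a move by +7.2 kcal/mol. Eight of ten of the 154 steps of its class computed alike show a move between +5.4 kcal/mol and +9.5 kcal/mol, with a median of +7.6 kcal/mol: this step lies inside that span. What to allow for on a next step of this class computed alike: 2.2 kcal/mol around the barrier at B3LYP-D3(BJ)/def2-SVP with the class's median added, as in eight of ten or more of these steps. Tried on this step: 12.3 kcal/mol expected, 11.9 kcal/mol found at ωB97M-V/def2-TZVP: off by 0.4 kcal/mol, inside the allowance.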